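As drawn, the azide `[N-:7]=[N+:5]=[N:1]c1cccc(F)c1` carries a fluorophenyl ring on N1, and the alkyne `C[C:9]#[C:4]c1ccoc1` carries a furan ring on C4 and a methyl group on C9. With its labels, the step reads `Fc1cccc([N:1]=[N+:5]=[N-:7])c1.C[C:9]#[C:4]c1ccoc1>>C[c:9]1[n:7][n:5][n:1](-c2cccc(F)c2)[c:4]1-c1ccoc1`. The new bonds are N1-C4 and N7-C9.

The step drawn here, read from left to right, is a 1,3-dipolar cycloaddition of an azide to an alkyne.

The forecaster assumed that both new bonds would form in a single step with no catalyst to help. The forecaster judged the pull of the fluorophenyl ring on the azide to be mild. It reasoned that an alkyne with groups on both ends would react less readily than a terminal one, because both ends would have to distort. The forecaster expected the step to be strongly exothermic, because two pi bonds would turn into two single bonds and a triazole ring would form. It reasoned that lost conjugation of the furan ring would trim that gain slightly.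

The setting, unless another is named: electronic energy, ωB97M-V/def2-TZVP//B3LYP-D3(BJ)/def2-SVP, the gas phase, with a barrier measured from the separated molecules.

How high is the climb? The calculation gives a barrier of 19.8 kcal/mol above the separated molecules, in electronic energy at ωB97M-V/def2-TZVP//B3LYP-D3(BJ)/def2-SVP in the gas phase. On that climb, the blind forecast of 27.0 kcal/mol for the barrier in electronic energy above the separated molecules at ωB97M-V/def2-TZVP//B3LYP-D3(BJ)/def2-SVP in the gas phase turned out 7.2 kcal/mol too high.

Now the same saddle point can be priced in other kinds of energy. The first correction brings a barrier of 20.4 kcal/mol above the separated molecules, in electronic energy with zero-point energy at ωB97M-V/def2-TZVP//B3LYP-D3(BJ)/def2-SVP in the gas phase. The enthalpy of activation is the heat content of the saddle point minus that of the starting molecules, with zero-point and thermal motion counted in. That count comes to a barrier of 20.1 kcal/mol above the separated molecules, in enthalpy at ωB97M-V/def2-TZVP//B3LYP-D3(BJ)/def2-SVP in the gas phase. The next count brings a barrier of 34.5 kcal/mol above the separated molecules, in free energy (harmonic, 1 atm) at ωB97M-V/def2-TZVP//B3LYP-D3(BJ)/def2-SVP in the gas phase. A different handling of the soft vibrations brings a barrier of 35.1 kcal/mol above the separated molecules, in free energy (low modes after Grimme, 1 atm) at ωB97M-V/def2-TZVP//B3LYP-D3(BJ)/def2-SVP in the gas phase. A change of standard state gives a barrier of 32.6 kcal/mol above the separated molecules, in free energy (harmonic, 1 M) at ωB97M-V/def2-TZVP//B3LYP-D3(BJ)/def2-SVP in the gas phase. The same change, with the soft vibrations handled the other way, gives a barrier of 33.2 kcal/mol above the separated molecules, in free energy (low modes after Grimme, 1 M) at ωB97M-V/def2-TZVP//B3LYP-D3(BJ)/def2-SVP in the gas phase.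

So far every count began at the separated molecules. The other starting point is the complex that the two partners form. From there the calculation has a barrier of 27.3 kcal/mol above the complex of the two partners, in electronic energy at ωB97M-V/def2-TZVP//B3LYP-D3(BJ)/def2-SVP in the gas phase. The matching free-energy figure is a barrier of 28.1 kcal/mol above the complex of the two partners, in free energy (low modes after Grimme, 1 atm) at ωB97M-V/def2-TZVP//B3LYP-D3(BJ)/def2-SVP in the gas phase. Counted from the complex of the two partners the barrier in electronic energy at B3LYP-D3(BJ)/def2-SVP in the gas phase is 9.5 kcal/mol higher than counted from the separated molecules. The depth of the complex is no sharp number here: in a double-zeta basis close partners borrow each other's basis functions, and that lowers both the complex and the transition state by a few kcal/mol against the separated molecules.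

Where does the step lead? The two sides differ by a -69.7 kcal/mol reaction energy between the separate, relaxed molecules of the two sides, in electronic energy at ωB97M-V/def2-TZVP//B3LYP-D3(BJ)/def2-SVP in the gas phase. The blind forecast of -62.0 kcal/mol for the reaction energy in electronic energy between the separate, relaxed molecules of the two sides at ωB97M-V/def2-TZVP//B3LYP-D3(BJ)/def2-SVP in the gas phase turned out 7.7 kcal/mol too high. The path itself spans a -61.5 kcal/mol reaction energy between the minima at the two ends of the path, in electronic energy at ωB97M-V/def2-TZVP//B3LYP-D3(BJ)/def2-SVP in the gas phase. The geometry method gives a -57.9 kcal/mol reaction energy between the minima at the two ends of the path, in electronic energy at B3LYP-D3(BJ)/def2-SVP in the gas phase.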